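`C/[C:5](C[NH:9][C:7]#N)=[CH:1]\O`

The bonds of this step change in a ring of four atoms at the saddle point, C1, C5, N9 and C7 in that order round the ring: `C/[C:5](C[NH:9][C:7]#N)=[CH:1]\O>>C[C@:5]1([C@@H:1](O)[C:7]#N)C[NH:9]1`. A carbon-carbon bond forms, a carbon-nitrogen bond forms, a carbon-nitrogen bond breaks and a carbon-carbon double bond becomes a single bond: this pattern the step shares with the other members of its class, steps that start from one molecule, all from two public data sets, all recomputed at one level. In the steps of one class the same bonds change and the same ones share an atom; the members have at most 10 non-hydrogen atoms.

The reactant is a single open-chain molecule, an enol that carries a cyanamide unit on its side chain. Its carbon-carbon double bond joins C1 to C5. C1 bears a hydroxyl group and a hydrogen. C5 bears a methyl group and a methylene group, and the methylene carbon is bonded to N9. N9 bears a hydrogen and is bonded to C7, the carbon of the cyano group. N9-C7 breaks, so the cyano group is lost from the nitrogen. C1-C7 forms, which places that cyano group on C1, with its triple bond as drawn in the reactant. N9-C5 forms, and C5-C1 drops to a single bond. New in the product is a three-membered ring of C5, N9 and the methylene carbon, an aziridine. C5 is now a ring carbon bearing the methyl group and C1, C1 bears the hydroxyl group, a hydrogen and the cyano group, and both are drawn as stereocentres.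

Both barriers count from the minimum at the reactant end of the path, at B3LYP-D3(BJ)/def2-SVP in the gas phase, with geometries and harmonic frequencies of that level; in this class one molecule passes through the saddle point. The energy that vibrations keep at absolute zero, the zero-point energy, differs between starting point and saddle point: that difference is added to the electronic barrier. This step has an electronic barrier of 71.7 kcal/mol; with zero-point energy it stands at 70.4 kcal/mol: a correction of -1.3 kcal/mol. Over 180 counted steps of the class: a median correction of -2.0 kcal/mol, -3.8 kcal/mol to -1.2 kcal/mol for four in five; this step's correction lies inside that range. An estimate for a further step of the class: its electronic barrier with 2.0 kcal/mol taken off, give or take 1.8 kcal/mol; at least four counted steps in five bear that out. Checked on this step itself: 69.7 kcal/mol from the rule, 70.4 kcal/mol from the calculation, a distance of 0.7 kcal/mol, inside the margin.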